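`[CH:5]#[N+:7][S-:4].O=C/[CH:6]=[CH:8]/c1ccco1`

An aldehyde group sits on C6 and a furan ring, joined through the carbon next to its oxygen, sits on C8; these are the two ends of the alkene in `[CH:5]#[N+:7][S-:4].O=C/[CH:6]=[CH:8]/c1ccco1>>O=C[C@H:6]1[CH:5]=[N:7][S:4][C@@H:8]1c1ccco1`. The step drawn here, read from left to right, is a 1,3-dipolar cycloaddition of a nitrile sulfide to an alkene.

What is each molecule? `[CH:5]#[N+:7][S-:4]` is the nitrile sulfide: C5 bears one hydrogen and a triple bond to N7, N7 carries the positive formal charge, and S4, bonded to N7, carries the negative one. `O=C/[CH:6]=[CH:8]/c1ccco1` is an unsaturated aldehyde, drawn with its two groups trans across C6-C8, and C6 and C8 each bear one hydrogen.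

Which bonds change? Two bonds form: C5-C6 and S4-C8. C6-C8 drops to a single bond, and C5-N7, a triple bond in the nitrile sulfide, is a double bond in the product.

What does the product contain? `O=C[C@H:6]1[CH:5]=[N:7][S:4][C@@H:8]1c1ccco1` is a five-membered ring of S4, N7, C5, C6 and C8, and it carries no formal charges. C6 and C8 are its two stereocentres.

The zero of every barrier is the separated molecules; every barrier here is an electronic energy at B3LYP-D3(BJ)/def2-SVP; the geometries are those optimised in the gas phase, and a solvent model enters by single-point energies on them. For this step a barrier of 2.2 kcal/mol in the gas phase stands beside one of 4.0 kcal/mol in a conductor-like polarizable continuum model of toluene; the shift with the change of medium is +1.8 kcal/mol. Among the steps counted for the class, 570 in all, the barrier shifts by a median of +1.4 kcal/mol, in eight of ten steps by +0.9 kcal/mol to +2.3 kcal/mol; this step is one of the counted; it lies within that span. If a further step of this class is in question, the barrier in the conductor-like model of toluene is estimated as the one in the gas phase plus 1.4 kcal/mol, plus or minus 0.9 kcal/mol, the span's greatest distance from the median; that margin is on the change of medium alone; at 0.9 kcal/mol the margin is over half of the median's 1.4 kcal/mol: the rule says which way the barrier shifts rather than how far. For the step at hand, 2.2 kcal/mol plus 1.4 kcal/mol gives 3.6 kcal/mol; the calculation in the conductor-like model of toluene gives 4.0 kcal/mol; the two lie 0.4 kcal/mol apart, inside the margin; without the 1.4 kcal/mol of the rule the gap is 1.8 kcal/mol.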